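The question asks, for `CC(C)[C:3]1=[CH:4][CH2:2][C:5](=[O:6])[C@H:9]1C>>CC(C)/[C:3]([CH:4]=[CH2:2])=[CH:9]/C.[C-:5]#[O+:6]`, which bonds change and how high the barrier of this step is.

Start with the groups around the reacting atoms. The reactant is a five-membered ring that holds a ketone: C5 carries the carbonyl oxygen O6, and its two ring neighbours are C2 and C9. C2 is a methylene carbon and carries no substituent. C9 carries one hydrogen and a methyl group, and it is the stereocentre of the ring. Next to C9 stands C3, which bears the isopropyl group and is joined by the ring's one carbon-carbon double bond to C4. C4 carries one hydrogen and closes the chain back to C2. Read round the ring, the order is C5, C2, C4, C3, C9. Both ring bonds at C5 therefore lead to a carbon that stands next to the double bond.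

Now compare the two sides. The product side has no ring: C5 and O6 have left as carbon monoxide, a separate molecule, and the remaining four ring carbons form an open chain. So two bonds break, C2-C5 and C9-C5, and these are the only two ring bonds at C5. The open chain is a diene with its double bonds at the two ends. C2-C4 rises to a double bond, which makes C2 a terminal methylene end. C3-C9 rises to a double bond, which removes the stereocentre at C9. C4-C3 drops to a single bond. The isopropyl group stays on C3 and the methyl group stays on C9. C5-O6 goes from the double bond of the ketone to the triple bond of carbon monoxide. No new connection between separate atoms appears anywhere, and the calculation treats all of this as one step through one transition state.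

No structure was relaxed in a solvent: each number there rests on single points at the gas-phase geometries and is set against the gas phase; energies are electronic, at B3LYP-D3(BJ)/def2-SVP, the barrier counted from the minimum at the reactant end of the path; 0.5 kcal/mol or less counts as about the same. The calculation gives a barrier of 56.3 kcal/mol in the gas phase. Acetonitrile raises the barrier by 1.9 kcal/mol in the conductor-like model and raises it by 3.2 kcal/mol in SMD. Toluene raises the barrier by 1.0 kcal/mol in the conductor-like model and raises it by 2.4 kcal/mol in SMD. Of the two solvents in the conductor-like model, acetonitrile gives the higher barrier, by 0.9 kcal/mol. By charge is meant the IAO charge. The labelled atoms are, as drawn, the ring carbons C2, C3, C4, C5 and C9 and the carbonyl oxygen O6: at them C2-C5 and C9-C5 break, C2-C4 and C3-C9 rise to double bonds, C4-C3 drops to a single bond, and C5-O6 becomes the triple bond of carbon monoxide. Signs aside, the labelled atoms bear 0.42 e less charge at the transition state than at the reactant end of the path. Of every 100 steps computed alike whose labelled atoms bear over 0.10 e less charge, signs aside, at the transition state, acetonitrile in the conductor-like model lowers the barrier in 31, leaves it about the same in 36 and raises it in 33: this step is one of the 33 with the higher barrier; in SMD acetonitrile raises this step's barrier.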